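Question: in this step, which bonds are new, which change, and what stands at the atoms that react?

In the step as drawn, `C[C:5]#[N+:3][N-:1][C:4](C(F)(F)F)=[CH2:6]>>C[C:5]1=[N:3][N:1]=[C:4](C(F)(F)F)[CH2:6]1`, a methyl group sits on C5, a trifluoromethyl group sits on C4, and C6 is a methylene end with two hydrogens.

As drawn, from left to right, this step is a 1,5-electrocyclisation of an N-vinyl nitrile imine.

The reactant is a single open chain running C5, N3, N1, C4, C6, with a triple bond between C5 and N3 and a double bond between C4 and C6. Its formal charges are plus on N3 and minus on N1. The product is a single uncharged molecule with a five-membered ring. Its ring is built from the five atoms of that chain. One molecule stands on each side of the arrow. C5-C6 forms as the one new bond and joins the two ends of the chain, and no bond is drawn as broken. C4-C6 drops to a single bond, and N1-C4 rises to a double bond. C5-N3, triple in the reactant, is drawn double in the product. C6 thereby becomes the one ring atom with single bonds alone.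

Energies, geometries and harmonic frequencies alike come from B3LYP-D3(BJ)/def2-SVP, gas phase; in this class one molecule becomes another; the two reaction energies told here are taken between the reactant and the product, each at its lowest located minimum, as the product side's energy less the reactant side's; 298.15 K, every species an ideal gas at 1 atm. This step has an electronic reaction energy of -36.1 kcal/mol; in free energy it stands at -32.6 kcal/mol: a correction of +3.5 kcal/mol. Of this correction +0.5 kcal/mol is zero-point energy and thermal enthalpy and +3.0 kcal/mol the entropy term. Whatever the class, over 14,077 computed steps in which one molecule becomes another, the largest with 26 non-hydrogen atoms, the median correction is 0.0 kcal/mol, four in five from -1.7 kcal/mol to +2.8 kcal/mol; where no class is known, nothing is added to the electronic reaction energy; keep a margin of 2.8 kcal/mol. For the 133 steps counted in this class alone the correction has a median of +3.5 kcal/mol and spans +2.4 kcal/mol to +4.0 kcal/mol in four cases of five; the step told here stands inside that range. On a further step of the class the estimate of the reaction energy in free energy is its electronic reaction energy plus 3.5 kcal/mol, give or take 1.1 kcal/mol, as far as that range reaches from the median; neither margin says how accurate a reaction energy is at this level: each measures the spread of the correction. Worked on this step, the rule by the count of molecules keeps -36.1 kcal/mol; computed: -32.6 kcal/mol; 3.5 kcal/mol apart, outside the count's margin of 2.8 kcal/mol. With the class's median, -36.1 kcal/mol plus 3.5 kcal/mol, the estimate for this step, -32.6 kcal/mol, meets the computed value to the tenth; the nearer estimate is the class's. With the geometries unchanged, a better level, ωB97M-V/def2-TZVP, gives this step an electronic reaction energy of -46.6 kcal/mol.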